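`C[C:2](N)=[O:5].C[CH:6](C)[C:8](=O)O`

Four atoms make the ring: C2, O5, C8 and C6. I start there. In the transition state these reacting atoms form a ring of four, and every bond that changes runs along its edge.

Now the structures. The reaction as drawn is `C[C:2](N)=[O:5].C[CH:6](C)[C:8](=O)O>>C[C:2](N)([O:5][C:8](=O)O)[CH:6](C)C`. I read the left side. In `C[C:2](N)=[O:5]`, C2 is the carbonyl carbon, with a methyl group and an amino group on it, and O5 is the carbonyl oxygen. In `C[CH:6](C)[C:8](=O)O`, C6 is the central carbon of an isopropyl group, and C6 is bonded to C8, the carbon of the carboxylic acid group. I read the right side. C2 now carries four groups: the methyl group, the amino group, O5 and C6. O5 links C2 to C8. C8 has kept its two oxygens, and with O5 it has three.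

So I count the changes. C6-C2 forms. C8-O5 forms. C6-C8 breaks. C2-O5 drops to a single bond. Two bonds form and one breaks. The isopropyl group passes from C8 to C2, and C8 passes to O5.

I fix my terms now. Barriers are counted from the complex of the two partners; unless something else is named they are given in electronic energy, in the gas phase, at B3LYP-D3(BJ)/def2-SVP. And by bond order is meant the Wiberg bond order in the IAO basis.

I walk the path from the reactant end, with my eye on C6-C2, C8-O5 and C6-C8. 26% into the stretch of the path in which the bonds change, the electronic energy at B3LYP-D3(BJ)/def2-SVP in the gas phase stands at 69.1 kcal/mol above the complex of the two partners; C6-C2 is 2.69 Å long (bond order 0.01), C8-O5 is 1.70 Å long (0.41), C6-C8 is 1.78 Å long (0.81).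

Where does the transition state lie? The transition state comes at 48% of the stretch of the path in which the bonds change. By the bonds themselves, the three forming and breaking bonds have made 48% of their change in bond order at the transition state, on average: by that measure (under 40% early, over 60% late) it is central; where it lies on the way, in per cent of the stretch, is another measure.

How high is that saddle point? The calculation finds a barrier in electronic energy above the complex of the two partners at B3LYP-D3(BJ)/def2-SVP in the gas phase that comes to 89.3 kcal/mol. Right beside it I set a barrier in electronic energy above the complex of the two partners at ωB97M-V/def2-TZVP//B3LYP-D3(BJ)/def2-SVP in the gas phase that comes to 91.8 kcal/mol.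

Do the two new bonds C8-O5 and C6-C2 change together or one after the other? Along the path C6-C2 lags behind C8-O5. I want that in numbers for each of them. C8-O5 is half changed at 36% of the stretch of the path in which the bonds change, and C6-C2 is half changed at 61% of that stretch. I add the bond that breaks, C6-C8. C6-C8 is half changed at 46% of that stretch. The path runs in one stage.

Now I look at C6 and its two bonds, C6-C2 and C6-C8. 75% into the stretch of the path in which the bonds change, the electronic energy at B3LYP-D3(BJ)/def2-SVP in the gas phase stands at 65.5 kcal/mol above the complex of the two partners; C6-C2 is 2.15 Å long (bond order 0.69), C8-O5 is 1.36 Å long (0.98), C6-C8 is 2.39 Å long (0.04). At 75% of that stretch the path is not yet at its end: the energy there lies 53.2 kcal/mol above the minimum at the product end of the path. For the step as a whole I note a reaction energy in electronic energy between the minima at the two ends of the path at B3LYP-D3(BJ)/def2-SVP in the gas phase that comes to 12.3 kcal/mol.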